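`COC(OC)/[CH:9]=[CH:4]/[CH2:8][N+:6](C)(C)[O-:7]>>COC(OC)[C@@H:9]([CH:4]=[CH2:8])[O:7][N:6](C)C`

`C[N+:6](C)([O-:7])[CH2:8]/[CH:4]=[CH:9]/C1CC1>>C[N:6](C)[O:7][C@@H:9](C1CC1)[CH:4]=[CH2:8]`

The two reactions drawn here belong to one class: read from left to right, each is a [2,3]-Meisenheimer rearrangement of an allylic amine oxide.

Same in both: an allylic chain with a dimethylated nitrogen at one end. In the dimethoxymethyl member and the cyclopropyl member alike, N6 carries two methyl groups, O7 and C8, with a formal plus charge on N6 and a formal minus charge on O7. C8 is a methylene carbon joined to C4, and C4 is joined to C9 by a trans double bond. The bond changes are the same for both members: C9-O7 forms, C8-N6 breaks, C9-C4 drops to a single bond, and C4-C8 rises to a double bond. N6 and O7 stay bonded to each other. The one group that changes stands on C9, directly on an atom that takes on a new bond. The dimethoxymethyl member has a carbon there bearing two methoxy groups and a hydrogen. The cyclopropyl member has a three-membered carbon ring there, attached through one ring carbon. Each product is neutral: N6 keeps its two methyl groups and is bonded to O7, O7 is bonded to C9, and C9 also holds a hydrogen, the varied group and a vinyl end made of C4 and C8. C9 is drawn with a defined configuration in both products.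

The geometries come from the gas phase for both media; every barrier below is an electronic energy at B3LYP-D3(BJ)/def2-SVP; the two barriers have the same kind of zero: the reactant at its lowest located minimum; a gap is called only where it is larger than 1.0 kcal/mol. In the gas phase one finds a barrier of 9.5 kcal/mol for the dimethoxymethyl member and of 9.9 kcal/mol for the cyclopropyl member, a gap of 0.4 kcal/mol: too close to call. In a conductor-like polarizable continuum model of acetonitrile, the dimethoxymethyl member has a barrier of 13.4 kcal/mol and the cyclopropyl member one of 14.9 kcal/mol: the two lie 1.5 kcal/mol apart, and the dimethoxymethyl member has the lower barrier. With the change of medium the dimethoxymethyl member's barrier moves by +3.9 kcal/mol and the cyclopropyl member's by +5.0 kcal/mol; the gap, the cyclopropyl member's barrier less the dimethoxymethyl member's, goes from +0.4 kcal/mol to +1.5 kcal/mol: a move of 1.1 kcal/mol. With 128 pairs of 81 reactions of this class counted, barriers move by 4.5 kcal/mol in the median, gaps by 0.8 kcal/mol, each taken without its sign; in eight of ten pairs the gap moves by 1.3 kcal/mol at most; taken over the 64 pairs whose gap is called in the gas phase: the same order in the conductor-like model of acetonitrile in 56, the other order in none, too close to call in 8; the class's count takes in this pair too. When a further pair of the class is taken up, take the gap in the gas phase as the estimate of the gap in the conductor-like model of acetonitrile, usually to within 1.3 kcal/mol; a single barrier is another matter: its median move, 4.5 kcal/mol, is at least twice the gap's, 0.8 kcal/mol; the 1.3 kcal/mol comes from the spread of the gaps' moves and says nothing of the error of the continuum model. The gap of this pair moves by 1.1 kcal/mol, which lies within the 1.3 kcal/mol that covers eight cases of ten; and an order that cannot be called in the gas phase is called in the conductor-like model of acetonitrile: the lower barrier is the dimethoxymethyl member's.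

How often such an estimate holds was counted on some computed cases of the class; for further cases it may hold less often.

Outside that comparison, on the same geometries, the more reliable ωB97M-V/def2-TZVP gives gas-phase barriers of 18.8 kcal/mol for the dimethoxymethyl member and 20.1 kcal/mol for the cyclopropyl member.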